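`Clc1cccc([C:3]#[N+:4][O-:2])c1.CS[CH:1]=[CH2:6]`

Two new bonds have to be made: C3-C1 forms and O2-C6 forms. No bond is broken outright. C3-N4, drawn triple in the nitrile oxide, drops to a double bond, and C1-C6, the double bond of the vinyl sulfide, drops to a single bond. The partners are `Clc1cccc([C:3]#[N+:4][O-:2])c1`, in which C3 carries the chlorophenyl ring and N4 sits between C3 and O2, and `CS[CH:1]=[CH2:6]`, in which C1 carries the methylthio group and C6 is the plain methylene end. The product `CS[C@H:1]1[C:3](c2cccc(Cl)c2)=[N:4][O:2][CH2:6]1` has C1, with its sulfur substituent, next to C3, and C6 bound to O2. At the saddle point the reacting atoms form a ring of five atoms. All the geometries, the saddle point and the minima on either side of it, were optimised at B3LYP-D3(BJ)/def2-SVP; each of the other levels is a single point on those same structures.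

For someone planning this cycloaddition, what is open is this. How high is the barrier, and by how much does the number differ when another level is named? Before any energy, the convention: what follows is electronic energy at B3LYP-D3(BJ)/def2-SVP in the gas phase wherever nothing else is named, with each barrier counted from the separated molecules.

The shifts come ahead of the barriers, one level after another. Keeping the basis set of the geometry, set against B3LYP-D3(BJ)/def2-SVP, PBE0-D3(BJ)/def2-SVP//B3LYP-D3(BJ)/def2-SVP moves the barrier, counted from the separated molecules, by 0.5 kcal/mol, which counts as about the same, both in electronic energy in the gas phase. With the triple-zeta basis, set against B3LYP-D3(BJ)/def2-SVP, PBE0-D3(BJ)/def2-TZVP//B3LYP-D3(BJ)/def2-SVP raises the barrier, counted from the separated molecules, by 3.4 kcal/mol, both in electronic energy in the gas phase. Next, set against B3LYP-D3(BJ)/def2-SVP, M06-2X/6-31G(d)//B3LYP-D3(BJ)/def2-SVP raises the barrier, counted from the separated molecules, by 4.3 kcal/mol, both in electronic energy in the gas phase. For the remaining level, set against B3LYP-D3(BJ)/def2-SVP, ωB97X-D/def2-TZVP//B3LYP-D3(BJ)/def2-SVP raises the barrier, counted from the separated molecules, by 8.0 kcal/mol, both in electronic energy in the gas phase.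

Now the barriers themselves. The starting value is an 11.3 kcal/mol barrier in electronic energy above the separated molecules at B3LYP-D3(BJ)/def2-SVP in the gas phase. The single point that keeps the basis set has an 11.8 kcal/mol barrier in electronic energy above the separated molecules at PBE0-D3(BJ)/def2-SVP//B3LYP-D3(BJ)/def2-SVP in the gas phase. Its triple-zeta counterpart comes out as a 14.7 kcal/mol barrier in electronic energy above the separated molecules at PBE0-D3(BJ)/def2-TZVP//B3LYP-D3(BJ)/def2-SVP in the gas phase. Then there is a 15.6 kcal/mol barrier in electronic energy above the separated molecules at M06-2X/6-31G(d)//B3LYP-D3(BJ)/def2-SVP in the gas phase. The list of barriers closes with a 19.3 kcal/mol barrier in electronic energy above the separated molecules at ωB97X-D/def2-TZVP//B3LYP-D3(BJ)/def2-SVP in the gas phase.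

What does ring closure give back? At the geometry's own level the calculation finds a -43.5 kcal/mol reaction energy in electronic energy between the separate, relaxed molecules of the two sides at B3LYP-D3(BJ)/def2-SVP in the gas phase. The next two levels have a -49.7 kcal/mol reaction energy in electronic energy between the separate, relaxed molecules of the two sides at PBE0-D3(BJ)/def2-SVP//B3LYP-D3(BJ)/def2-SVP in the gas phase and a -45.6 kcal/mol reaction energy in electronic energy between the separate, relaxed molecules of the two sides at PBE0-D3(BJ)/def2-TZVP//B3LYP-D3(BJ)/def2-SVP in the gas phase. The remaining pair are a -52.9 kcal/mol reaction energy in electronic energy between the separate, relaxed molecules of the two sides at M06-2X/6-31G(d)//B3LYP-D3(BJ)/def2-SVP in the gas phase and a -43.5 kcal/mol reaction energy in electronic energy between the separate, relaxed molecules of the two sides at ωB97X-D/def2-TZVP//B3LYP-D3(BJ)/def2-SVP in the gas phase.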